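Question: in the step `C/[N:7]=[CH:2]/[C:6](C(F)F)=[C:3](C)[CH3:4]>>C[NH:7]/[CH:2]=[C:6](/C(F)F)[C:3](C)=[CH2:4]`, which bonds change between which atoms, and what barrier does the calculation give for it?

The H4-N7 bond has to be made and the H4-C4 bond has to be broken. As drawn, from left to right, this step is a [1,5] sigmatropic shift of hydrogen from a methyl group, cis to the imine carbon and facing the lone pair of nitrogen, to the nitrogen of a 1-azadiene, giving a dienamine. In the reactant, N7 carries a methyl group and is double-bonded to C2. C2 bears one hydrogen and is joined by a single bond to C6. C6 carries a difluoromethyl group and is double-bonded to C3. C3 carries two methyl groups, and one of them is the C4 methyl group that holds H4. Along with the shift of H4, C2-N7 drops to a single bond, C6-C2 rises to a double bond, C3-C6 drops to a single bond and C4-C3 rises to a double bond. In the product, N7 bears the former H4, its methyl group and C2, and C4 is a methylene end on C3.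

Both barriers are electronic energies in the gas phase, counted from the reactant at its lowest located minimum, on geometries from B3LYP-D3(BJ)/def2-SVP. Between B3LYP/def2-SVP and B3LYP-D3(BJ)/def2-SVP this step's barrier moves by -0.6 kcal/mol: from 26.0 kcal/mol to 25.4 kcal/mol. In its class 193 steps are computed alike, median move -0.7 kcal/mol; the middle eight tenths reach from -1.4 kcal/mol to -0.4 kcal/mol: this step lies inside that span. Take what B3LYP/def2-SVP gives for the barrier of a next step computed alike, add the class's median, and the result estimates the B3LYP-D3(BJ)/def2-SVP barrier within an allowance of 0.7 kcal/mol: of the steps counted, eight of ten or more bear that out. The bare distance between this step's two barriers is 0.6 kcal/mol; adding the median gives 25.3 kcal/mol and leaves 0.1 kcal/mol: within the allowance. This step is one of the 193 steps counted.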